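Look at this drawing the way the forecaster did, with no number in hand: `c1ccc([CH:6]=[N+:7]=[N-:8])cc1.FC(F)(F)[C:5]#[C:3]C(F)(F)F>>FC(F)(F)[C:5]1=[C:3](C(F)(F)F)[N:8]=[N:7][C@H:6]1c1ccccc1`. The forecaster reasoned at once that the phenyl group and the diazo nitrogens should push density toward C6, which should make that carbon the attacking end. The step drawn here, read from left to right, is a 1,3-dipolar cycloaddition of a diazo compound to an alkyne. Partner A is `[N-:8]=[N+:7]=[CH:6]c1ccccc1`, which bears C6, N7 and N8, and partner B is `FC(F)(F)[C:5]#[C:3]C(F)(F)F`, which bears C3 and C5.

Before going on with the forecast, read the drawing with me. C6 carries the phenyl group and one hydrogen. N7 stands in the middle of the diazo unit and N8 at its end. C3 and C5 are the alkyne carbons, and each bears a trifluoromethyl group. Join C6 to C5 and N8 to C3, and you have a ring of five atoms. Two bonds form, then: C6-C5 and N8-C3. In the drawn product C6-N7 drops to a single bond, N8-N7 stays a double bond, and C5-C3 drops to a double bond.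

What would you say about the two new bonds? The forecaster reasoned that the alkyne is symmetric, so any imbalance should come from partner A. It expected C6 to lead with a shorter, more developed bond to C5, while N8 should lag with a longer bond to C3. The forecaster thought the imbalance should stay within bounds since both trifluoromethyl groups withdraw equally. It also expected the straight alkyne to resist bending at one end alone.

And the height of the climb? The forecaster expected a strongly nucleophilic diazo compound and a very activated alkyne to make this a facile reaction. The look of the transition state came next. The forecaster reasoned that the alkyne must bend at both ends, but that the transition state should still come before most bond formation. It concluded that the transition state should be early.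

Now open the calculation, and begin with the shape of the path. The path has a single stage, and the saddle point on it has a single imaginary frequency of 311i cm-1.

How far apart are the reacting atoms at that point? The optimised structure has C6-C5 measuring 2.29 Å at the transition state. The forecast of 2.25 Å for C6-C5 turned out 0.04 Å too short, which counts as a hit. Turn now to the other new bond, where the same structure has N8-C3 measuring 2.32 Å. The forecast of 2.50 Å for N8-C3 turned out 0.18 Å too long. For comparison, the closed ring has C6-C5 measuring 1.50 Å at the product end of the path and N8-C3 measuring 1.43 Å.

Lengths alone leave you with one more question, and it needs a convention: the charges are IAO charges and the bond orders are of Wiberg's kind, in the IAO basis, at B3LYP-D3(BJ)/def2-SVP. What do the bonds look like at the saddle point? Start with the new ones: the bond order of C6-C5 at the transition state, 0.26, and that of N8-C3, 0.23, are about the same. Among the bonds of the two partners, the structure shows a C6-N7 bond order of 1.29 at the transition state, a C5-C3 bond order of 2.50 and an N8-N7 bond order of 2.32. Now measure the way travelled. C6-C5 has covered 26% of the way to its product bond order, and N8-C3 has covered 21% of the way to its product bond order. The two forming bonds have made 23% of their change in bond order on average, and the calculation adds a synchronicity of 0.88 at the transition state. The blind forecast that the transition state would be early holds: the transition state is early.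

Where does the charge go? Partner A has given up 0.21 e of charge at the transition state, and partner B has taken up 0.21 e of charge at the transition state. Now the orbitals of the two separate partners: the gap from the HOMO of partner A to the LUMO of partner B at B3LYP-D3(BJ)/def2-SVP, 4.3 eV, is smaller than the gap from the HOMO of partner B to the LUMO of partner A at B3LYP-D3(BJ)/def2-SVP, 7.9 eV.

Energies remain, and you need their ground rules: unless something else is named, barriers are counted from the complex of the two partners and given in free energy (low modes after Grimme, 1 M), in the gas phase, at ωB97M-V/def2-TZVP//B3LYP-D3(BJ)/def2-SVP. What does it cost to bend each partner into shape? Here the electronic distortion energy of partner B at B3LYP-D3(BJ)/def2-SVP in the gas phase, 10.6 kcal/mol, is smaller than that of partner A, 12.9 kcal/mol. Against that cost stands an electronic interaction energy of -21.5 kcal/mol between the two distorted partners at the transition state at B3LYP-D3(BJ)/def2-SVP in the gas phase. Across the whole path the calculation gives a reaction energy that comes to -49.8 kcal/mol between the minima at the two ends of the path, in free energy (low modes after Grimme, 1 M) at ωB97M-V/def2-TZVP//B3LYP-D3(BJ)/def2-SVP in the gas phase.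

And the barrier itself? On the geometries optimised at B3LYP-D3(BJ)/def2-SVP, the saddle point's and those of the minima on both sides, the barrier in free energy (low modes after Grimme, 1 M) above the complex of the two partners in the gas phase comes to 11.2 kcal/mol at B3LYP-D3(BJ)/def2-SVP, 11.9 kcal/mol at M06-2X/6-31G(d), 12.9 kcal/mol at M06-2X/def2-TZVP, 9.9 kcal/mol at PBE0-D3(BJ)/def2-SVP and 11.7 kcal/mol at ωB97M-V/def2-TZVP. The blind forecast of 12.0 kcal/mol for the barrier in free energy (low modes after Grimme, 1 M) above the complex of the two partners at ωB97M-V/def2-TZVP//B3LYP-D3(BJ)/def2-SVP in the gas phase turned out 0.3 kcal/mol too high, which counts as a hit.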